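`N/N=[C:2](/N)[N:7](N)[N:8]=[CH2:1]`

A: The forecaster thought at once of a shift of C2 from N7 to C1, with C1, N8, N7 and C2 closing a ring of four atoms. It reasoned that a four-centre shift of this kind should be electronically unfavourable, and that the climb should exceed that of an allowed six-centre rearrangement.

B: Let me set the drawn structures beside that. The reactant is `N/N=[C:2](/N)[N:7](N)[N:8]=[CH2:1]` and the product is `N/N=[C:2](/N)[CH2:1]/[N:8]=[N:7]/N`. Between these two pictures C1-C2 forms and C2-N7 breaks. N7-N8 rises to a double bond, and C1-N8 drops to a single bond. What softened the forecaster's estimate?

A: The forecaster argued that C2 could bear positive charge with the help of its nitrogen neighbours. It pictured the matching negative charge as spread from the two ring nitrogens onto C1. The forecaster reasoned that the amino group on N7 should help the new double bond and the departure of C2. It reasoned that such ionic character should bring the barrier down, but that charge separation without a solvent would be costly, so that the relief would stay limited.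

B: And the position of the saddle point?

A: The forecaster expected a nearly thermoneutral exchange of bonds. It concluded that the transition state should be central, with both changing bonds stretched and C1-C2 the longer of the two.

B: Geometry, then. What does the saddle point look like?

A: The calculation gives 2.25 Å for C1-C2 and 2.04 Å for C2-N7 at the transition state.

B: Before any bond order, what kind is meant?

A: A word on definitions: the bond orders are of Wiberg's kind, in the IAO basis and the charges are IAO charges, at B3LYP-D3(BJ)/def2-SVP on the data set's geometries. At the saddle point the calculation gives a C1-C2 bond order of 0.36 at the transition state and a C2-N7 bond order of 0.38. The other two ring bonds show an N7-N8 bond order of 1.48 and a C1-N8 bond order of 1.41.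

B: How far has each of the two main bonds come?

A: In shares of change, C1-C2 has made 37% of its change in bond order, and C2-N7 has made 61% of its change in bond order. On the comparison of the two: at the transition state, C1-C2 is less advanced than C2-N7. For the pair, on average the two forming and breaking bonds stand at 49% of their change in bond order at the transition state.

B: And the charges the forecaster talked about?

A: The calculation puts 0.20 e on C2, -0.03 e on N7 and -0.24 e on C1.

B: Now the energies. Under which convention?

A: Here energies are given in electronic energy at B3LYP-D3/TZVP in the gas phase, unless something else is named, and a barrier is counted from the reactant as the data set optimised it on its own. The energies are the RGD1 data set's own, at B3LYP-D3/TZVP; the set assigned the saddle point to this reaction with a trained classifier and reports no path followed from it at a DFT level; bond orders and charges are ours, at B3LYP-D3(BJ)/def2-SVP on the data set's geometries. For the forward step the calculation gives a barrier of 59.8 kcal/mol in electronic energy at B3LYP-D3/TZVP in the gas phase (above the reactant as the data set optimised it on its own).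

B: And the balance between the two sides?

A: The calculation gives a reaction energy of -13.3 kcal/mol in electronic energy at B3LYP-D3/TZVP in the gas phase (between the molecules of the two sides, each as the data set optimised it on its own). At this level the step is more downhill than the nearly thermoneutral exchange the forecaster expected. The back reaction faces a 73.1 kcal/mol reverse barrier in electronic energy at B3LYP-D3/TZVP in the gas phase (above the product as the data set optimised it on its own).

B: Then the verdicts, one guess at a time. The new bond?

A: For the forming bond, the blind forecast of 2.10 Å for C1-C2 at the transition state came out 0.15 Å too short, which counts as a hit.

B: The bond that is lost?

A: There, the forecast of 1.95 Å for C2-N7 came out 0.09 Å too short, which counts as a hit.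

B: The position of the saddle point?

A: On that, the blind forecast that the transition state would be central holds: this is a central transition state.

B: And the height?

A: On the height, the blind forecast of 38.0 kcal/mol for the barrier in electronic energy at B3LYP-D3/TZVP in the gas phase (above the reactant as the data set optimised it on its own) came out 21.8 kcal/mol too low.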